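Groups at the reacting atoms, straight off the drawing: `CC(C)[CH:7]=[C:5]=O.CC(C)[CH:8]=[O:9]>>CC(C)[C@@H:7]1[C:5](=O)[O:9][C@@H:8]1C(C)C`. On the left stands the ketene `CC(C)[CH:7]=[C:5]=O`. C7 carries an isopropyl group and one hydrogen, and it is double-bonded to C5. C5 carries no hydrogen and no carbon group of its own: besides C7 its one neighbour is the unlabelled oxygen, also joined by a double bond. So the chain of two double bonds runs from C7 through C5 to that oxygen, and the isopropyl group stands at the C7 end. The second molecule is the carbonyl compound `CC(C)[CH:8]=[O:9]`. C8 carries an isopropyl group and one hydrogen, and it is double-bonded to O9. O9 has nothing else on it. Neither molecule has a formal charge. An isopropyl group therefore sits on each of the two carbons C7 and C8, and the branching carbon of each group, with its two methyl groups and its hydrogen, is bonded directly to that labelled carbon. C5 and O9 bear no such group.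

As drawn, from left to right, this step is a [2+2] cycloaddition of a ketene with a carbonyl compound to a beta-lactone.

Now the bonds, one at a time. Two bonds form, and each links one molecule to the other. C7-C8 forms between the two carbons that bear the isopropyl groups. C5-O9 forms between the central carbon of the ketene and the oxygen of the carbonyl compound. C7-C5 drops to a single bond. C8-O9 drops to a single bond. The unlabelled oxygen stays double-bonded to C5, and it is the carbonyl oxygen of the product `CC(C)[C@H]1OC(=O)[C@H]1C(C)C`.

Walking round the product: C7, C5, O9, C8 and back to C7 make a four-membered ring. C5 is the carbonyl carbon of the ring and O9 the ring oxygen. C7 and C8 are neighbours in the ring, each still with its isopropyl group and its hydrogen, and both are drawn as stereocentres. What I want from the path is the state of C7-C8 and C5-O9 at the saddle point.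

Counted from the complex of the two partners, the energies are electronic, at B3LYP-D3(BJ)/def2-SVP in the gas phase; how far a bond has come is measured by the share made of its change in Wiberg bond order from end to end of the path. 24.8 kcal/mol up to the saddle point, -26.6 kcal/mol from end to end of the path. The saddle point in numbers: C7-C8 2.31 Å (bond order 0.30) and C5-O9 1.80 Å (bond order 0.42). On the mean the two forming bonds have come 35% of their way at the saddle point; the 342 steps of its class computed alike show a median of 34%, eight of ten between 29% and 41%: this step lies inside that span. Halved at the median of their reaction energies, -30.7 kcal/mol, these steps show a median of 32% at the saddle points of the more downhill half and of 36% in the other half: 4 points apart, the more downhill half the less far along, but step by step the tie is weak (a correlation of +0.33 between reaction energy and progress; under +0.50): in this class the two halves do not part clearly; this step is of the less downhill half. Three classes computed alike, in the order of their median reaction energies, each with that median and with the median of how far the bonds have come at its saddle points: an epoxidation of an alkene by a peracid (the Prilezhaev reaction), 120 steps: -52.6 kcal/mol, 28%; this step's class, 342 steps: -30.7 kcal/mol, 34%; a [2+2] cycloreversion of a beta-lactam to an alkene and an isocyanate, 34 steps: +13.8 kcal/mol, 66%. A next step of this step's class has 7 points to allow for around the class's median: eight of ten or more of its steps keep within that.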